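`C1CC1[N+:4](=[CH2:9])[O-:1].FC(F)(F)[C:2]#[CH:6]>>FC(F)(F)[C:2]1=[CH:6][O:1][N:4](C2CC2)[CH2:9]1`

`CC[N+:4](=[CH2:9])[O-:1].FC(F)(F)[C:2]#[CH:6]>>CC[N:4]1[CH2:9][C:2](C(F)(F)F)=[CH:6][O:1]1`

As drawn, from left to right, either reaction is a 1,3-dipolar cycloaddition of a nitrone to an alkyne.

The cyclopropyl member and the ethyl member share the same alkyne and the same reacting atoms. The alkyne is a terminal one: C2 and C6 share the triple bond, C2 carries a trifluoromethyl group and C6 carries one hydrogen. The nitrone has a methylene end, C9, double-bonded to N4; N4 bears the formal positive charge and O1, attached to N4, the formal negative charge. In each member two bonds form: C9-C2 joins the methylene carbon to the alkyne carbon with the trifluoromethyl group, and O1-C6 joins the oxygen to the alkyne carbon with the hydrogen. No bond breaks as drawn. C9-N4 drops to a single bond and C2-C6 drops to a double bond. The one group that changes sits on N4: a three-membered carbon ring in the cyclopropyl member, a two-carbon chain in the ethyl member. N4 gains no new bond, but it is next to C9 and O1, which each gain one. Each product is a neutral five-membered ring running O1, N4, C9, C2, C6, with the double bond between C2 and C6, the trifluoromethyl group on C2, and the changed group still on N4.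

The barriers are told in electronic energy, in the gas phase; no lower barrier is named where the two lie within 1.0 kcal/mol; the energies at both levels rest on the geometries optimised at B3LYP-D3(BJ)/def2-SVP; the two barriers have one kind of zero: the separated molecules.

At M06-2X/def2-TZVP the barrier is 8.2 kcal/mol for the cyclopropyl member and 7.0 kcal/mol for the ethyl member; the ethyl member's is the lower by 1.2 kcal/mol.

The cyclopropyl member's barrier stands at 7.4 kcal/mol and the ethyl member's at 6.6 kcal/mol at ωB97M-V/def2-TZVP; the gap, 0.8 kcal/mol, is too close to call.

With the change of level the cyclopropyl member's barrier moves by -0.8 kcal/mol and the ethyl member's by -0.4 kcal/mol; with its sign, as the ethyl member's barrier less the cyclopropyl member's, the gap reads -1.2 kcal/mol and then -0.8 kcal/mol: a move of 0.4 kcal/mol.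

Taking the counted pairs of the class together, 292 pairs of 296 reactions, the sizes of the moves have these medians: 1.2 kcal/mol for a barrier, 0.2 kcal/mol for a gap; for eight of ten gaps the move is 0.3 kcal/mol or less; counted over the 196 pairs whose gap is called at M06-2X/def2-TZVP: the same order at ωB97M-V/def2-TZVP in 182, the other order in none, too close to call in 14; this pair is among those counted.

For a further pair of this class, take the gap at M06-2X/def2-TZVP as the estimate of the gap at ωB97M-V/def2-TZVP, usually to within 0.3 kcal/mol; against a gap's 0.2 kcal/mol, a barrier's own median move is 1.2 kcal/mol: twice as much or more; the 0.3 kcal/mol comes from the spread of the gaps' moves and holds nothing of the error of either level.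

For this pair the gap's move is 0.4 kcal/mol: beyond the 0.3 kcal/mol of eight in ten; the ethyl member has the lower barrier at M06-2X/def2-TZVP; at ωB97M-V/def2-TZVP the two are too close to call.

How often such an estimate holds was counted on some computed cases of the class; for further cases it may hold less often.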